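What the forecaster saw: the structures, the bonds that change, the level and the medium. What it never saw: any number from the calculation. Here is the drawing, for later me: `CC[S:4]CC1OCCO1.C[C:6](=[O:7])[O:9][OH:3]>>CC[S@:4](CC1OCCO1)=[O:3].C[C:6]([OH:7])=[O:9]`. As drawn, from left to right, this step is an oxidation of a sulfide or thiophene at sulfur by a peracid. The barrier is computed for the neutral sulfide and the neutral peracid in the gas phase, so it gives no rate, and this step alone does not show how a sulfide compares with its sulfoxide. Partner A is `CC[S:4]CC1OCCO1`, which bears S4, and partner B is `C[C:6](=[O:7])[O:9][OH:3]`, which bears H3, O3, C6, O7 and O9.

Reading the drawing. S4 carries an ethyl group and a methylene that leads to the five-membered dioxolane ring. In partner B, H3 is on O3, O3 is joined to O9, O9 is joined to C6, and C6 carries a methyl group and the doubly bonded O7. On the product side O3 is doubly bonded to S4, the former H3 is on O7, and O9 is the doubly bonded oxygen on C6. Four bonds are marked: S4-O3 and H3-O7 form, O3-H3 and O3-O9 break.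

Now the forecast. The forecaster pictured S4 attacking O3 with H3 passing over to O7. It reasoned that the two alkyl groups would make sulfur a good nucleophile. It reasoned that the acetyl group would make O3 electrophilic. The forecaster thought the step fast, so it expected a low barrier above the complex. The forecaster reasoned that a strong sulfur-oxygen bond would replace a weak oxygen-oxygen bond, and it concluded that the transition state should be early. It expected O3-O9 to be only moderately stretched at that point. It expected the transfer of H3 to lag, and it expected H3-O7 to stay long.

Now the calculation. The level is ωB97M-V/def2-TZVP//B3LYP-D3(BJ)/def2-SVP in the gas phase, the energies are given in enthalpy and a barrier is counted from the complex of the two partners, unless something else is named. Orbitals first: partner A has the HOMO of partner A at -5.9 eV at B3LYP-D3(BJ)/def2-SVP, and partner B has the LUMO of partner B at -0.4 eV at B3LYP-D3(BJ)/def2-SVP. The gap from the HOMO of partner A to the LUMO of partner B at B3LYP-D3(BJ)/def2-SVP, 5.5 eV, is smaller than the gap from the HOMO of partner B to the LUMO of partner A at B3LYP-D3(BJ)/def2-SVP, 9.1 eV. By bond order is meant the Wiberg bond order in the IAO basis, by charge the IAO charge, at B3LYP-D3(BJ)/def2-SVP. Has charge moved between the partners? Partner A has given up 0.44 e of charge at the transition state, and partner B has taken up 0.44 e of charge at the transition state.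

What does reaching the transition state cost each partner? The 0.9 kcal/mol of electronic energy to distort partner A, the 25.3 kcal/mol of electronic energy to distort partner B and the electronic interaction energy of -22.2 kcal/mol between them add up to the barrier of 4.0 kcal/mol in electronic energy above the separated molecules at B3LYP-D3(BJ)/def2-SVP in the gas phase. The electronic distortion energy of partner B at B3LYP-D3(BJ)/def2-SVP in the gas phase, 25.3 kcal/mol, is larger than that of partner A, 0.9 kcal/mol. The barrier to carry forward from this step is a barrier of 19.8 kcal/mol at ωB97M-V/def2-TZVP//B3LYP-D3(BJ)/def2-SVP in the gas phase, in enthalpy, above the complex of the two partners. The blind forecast of 12.0 kcal/mol for the barrier in enthalpy above the complex of the two partners at ωB97M-V/def2-TZVP//B3LYP-D3(BJ)/def2-SVP in the gas phase proved 7.8 kcal/mol too low. For the path from end to end, the calculation has a reaction energy of -50.7 kcal/mol at ωB97M-V/def2-TZVP//B3LYP-D3(BJ)/def2-SVP in the gas phase, in enthalpy, between the minima at the two ends of the path.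

Next, the geometry. For the peroxide link the optimised path has O3-O9 measuring 1.43 Å at the reactant end of the path and then O3-O9 measuring 1.83 Å at the transition state. The forecast of 1.82 Å for O3-O9 proved 0.01 Å too short, which counts as a hit. On the receiving side of H3, the path has H3-O7 measuring 1.00 Å at the product end of the path, and then, looking back along it, H3-O7 measuring 1.67 Å at the transition state. The forecast of 1.55 Å for H3-O7 proved 0.12 Å too short. The two remaining bonds: the structure has S4-O3 measuring 2.16 Å, set against S4-O3 measuring 1.53 Å at the product end of the path, and O3-H3 measuring 1.00 Å at the reactant end of the path, set against O3-H3 measuring 1.01 Å at the transition state.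

How far have the bonds come? The bond orders include S4-O3 with a bond order of 0.44 and O3-O9 with a bond order of 0.51. Around the acetyl carbon there is O9-C6 with a bond order of 1.31, next to C6-O7 with a bond order of 1.60. Along the path the bonds change in one stage. Along the path O3-H3 lags behind O3-O9, and along the path O3-H3 lags behind S4-O3. S4-O3 stands at 36% of its change in bond order at the transition state, and O3-O9 stands at 47% of its change in bond order. H3-O7 stands at 19% of its change in bond order, and O3-H3 stands at 4% of its change in bond order. On average the four forming and breaking bonds stand at 27% of their change in bond order. The blind forecast that the transition state would be early holds: this is an early transition state.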